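`CN(C)C(=O)[C:9]1=[CH:8][CH2:5][CH2:6]1`

A student asks: what happens to the ring opening of this cyclobutene when the dimethylcarbamoyl group on C9 is replaced by a trifluoroacetyl group?

Let us begin with the drawings, `CN(C)C(=O)[C:9]1=[CH:8][CH2:5][CH2:6]1` and `O=C([C:9]1=[CH:8][CH2:5][CH2:6]1)C(F)(F)F`. Each has a four-membered carbon ring, and the varied group is attached directly to C9. C9 is itself a reacting atom, as the labelled step shows: `CN(C)C(=O)[C:9]1=[CH:8][CH2:5][CH2:6]1>>CN(C)C(=O)[C:9]([CH:8]=[CH2:5])=[CH2:6]`. In this step C5-C6 breaks, C5-C8 rises to a double bond, C9-C6 rises to a double bond and C8-C9 drops to a single bond. The one change therefore sits on an atom whose bonds are being rewritten.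

What might one predict from the structures alone? The forecaster reasoned that a carbonyl on C9 would pull electron density from the developing conjugated system. It reasoned that this pull should help the transition state more than the reactant, because the reactant would offer only an isolated alkene. The forecaster thought the trifluoroacetyl group would be the stronger pi acceptor, and it reasoned that the nitrogen lone pair of the amide would blunt its carbonyl. The forecaster judged that a group on this alkene carbon would have a real but not large effect. The forecaster expected the lower barrier for the trifluoroacetyl member, with a gap of moderate size.

Barriers are counted from the reactant at its lowest located minimum; unless something else is named they are given in electronic energy, in the gas phase, at ωB97M-V/def2-TZVP//B3LYP-D3(BJ)/def2-SVP. On the direction of the effect, the blind forecast that the trifluoroacetyl member would have the lower barrier holds: the barrier in electronic energy above the reactant at its lowest located minimum at ωB97M-V/def2-TZVP//B3LYP-D3(BJ)/def2-SVP in the gas phase for the dimethylcarbamoyl member, 37.5 kcal/mol, is higher than that for the trifluoroacetyl member, 36.1 kcal/mol. The blind forecast of 1.5 kcal/mol for the gap by which the trifluoroacetyl member would lie below the other, both barriers taken in electronic energy above the reactant at its lowest located minimum at ωB97M-V/def2-TZVP//B3LYP-D3(BJ)/def2-SVP in the gas phase, came out 0.1 kcal/mol too large, which counts as a hit. The barrier in electronic energy above the reactant at its lowest located minimum at ωB97M-V/def2-TZVP//B3LYP-D3(BJ)/def2-SVP in the gas phase of the dimethylcarbamoyl member lies 1.4 kcal/mol above that of the trifluoroacetyl member.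

Now let us look inside the two transition states, taking the breaking bond, C5-C6, as our starting point. In the optimised structures, C5-C6 at the transition state of the trifluoroacetyl member, 2.15 Å, and that bond at the transition state of the dimethylcarbamoyl member, 2.15 Å, are about the same. To describe how far the bonds have moved, we need one convention: by bond order is meant the Wiberg bond order in the IAO basis, at B3LYP-D3(BJ)/def2-SVP. On that measure, the transition state is central in both members.

The step ends at the open dienes, `C=CC(=C)C(=O)N(C)C` and `C=CC(=C)C(=O)C(F)(F)F`. Computed for the whole step, the reaction energy in electronic energy between the separate, relaxed molecules of the two sides at ωB97M-V/def2-TZVP//B3LYP-D3(BJ)/def2-SVP in the gas phase for the trifluoroacetyl member, -2.6 kcal/mol, is higher than that for the dimethylcarbamoyl member, -6.7 kcal/mol. Finally, you can compare the energies from the level used for the geometries: the barrier in electronic energy above the reactant at its lowest located minimum at B3LYP-D3(BJ)/def2-SVP in the gas phase for the trifluoroacetyl member, 34.1 kcal/mol, is lower than that for the dimethylcarbamoyl member, 35.8 kcal/mol.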